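On seeing `C/[N:6]=[CH:1]/[CH2:4][C:2]#N>>C[N:6]([C:2]#N)[CH:1]=[CH2:4]`, the forecaster thought of a migration of the cyano group across a three-atom imine frame. The drawn structures fix the changes: C2 is bonded to C4 on the left and to N6 on the right, so C4-C2 breaks and N6-C2 forms. C4-C1 rises to a double bond and C1-N6 drops to a single bond. The forecaster pictured C2 bridging C4 and N6 at the transition state. It reasoned, mistakenly, that the cyano group would be the best conceivable migrating group for such a shift; silyl groups, for example, migrate far more readily. Its carbon was thought to be linear and electron-poor, and its pi system should accept density from the fragment it leaves. The forecaster expected considerable ion-pair character at the transition state, with a cyanide-like unit held over an azaallyl cation-like frame. That character should bring the barrier under what a covalent shift of an alkyl group would require. The forecaster argued that the gas phase would offer no help to the separated charges, and that this should keep the barrier from dropping further. A bridging three-centre geometry should leave both partial bonds long and similar. The forecaster expected C4-C2 to be a bit longer than N6-C2, since carbon-nitrogen bonds should be intrinsically shorter than carbon-carbon bonds. It concluded that the transition state would be central.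

The reacting atoms form a ring of four atoms at the transition state, and the saddle point carries a single imaginary frequency of 651i cm-1. The path runs in one stage. The motion of that mode divides unevenly: N6-C2 makes up 17% of the stretching of the two forming and breaking bonds in the imaginary mode, and C4-C2 makes up 83% of the stretching of the two forming and breaking bonds in the imaginary mode. For the energies that come next, the level is M06-2X/def2-TZVP//B3LYP-D3(BJ)/def2-SVP in the gas phase and the energies are given in electronic energy, unless something else is named; a barrier is counted from the minimum at the reactant end of the path. The height of the step depends on the functional and basis set in use. Keeping the structures of the saddle point and of the minima on both sides as B3LYP-D3(BJ)/def2-SVP gave them, the barrier in electronic energy above the minimum at the reactant end of the path in the gas phase is 64.4 kcal/mol at B3LYP-D3(BJ)/def2-SVP, 68.1 kcal/mol at ωB97M-V/def2-TZVP and 68.0 kcal/mol at M06-2X/def2-TZVP. The blind forecast of 39.0 kcal/mol for the barrier in electronic energy above the minimum at the reactant end of the path at M06-2X/def2-TZVP//B3LYP-D3(BJ)/def2-SVP in the gas phase lies 29.0 kcal/mol under the calculated value. The step as a whole comes with a reaction energy of 7.1 kcal/mol in electronic energy between the minima at the two ends of the path at M06-2X/def2-TZVP//B3LYP-D3(BJ)/def2-SVP in the gas phase.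

The geometry of the saddle point comes next. On the forming side the path ends with N6-C2 measuring 1.34 Å at the product end of the path, and the structure in between has N6-C2 measuring 1.47 Å at the transition state. The forecast of 2.05 Å for N6-C2 is 0.58 Å longer than the calculated value. The breaking bond begins from C4-C2 measuring 1.46 Å at the reactant end of the path and reaches C4-C2 measuring 1.87 Å at the transition state. The forecast of 2.15 Å for C4-C2 is 0.28 Å longer than the calculated value.

For what follows, bond orders are Wiberg bond orders in the IAO basis and charges are IAO charges, at B3LYP-D3(BJ)/def2-SVP. The cyano carbon carries a charge of 0.14 e on C2 at the reactant end of the path and a charge of 0.14 e on C2 at the transition state. The methylene carbon has a charge of -0.29 e on C4 at the reactant end of the path and a charge of -0.40 e on C4 at the transition state. The nitrogen has a charge of -0.24 e on N6 at the reactant end of the path and a charge of -0.05 e on N6 at the transition state.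

The bonds of the migrating group stand at N6-C2 with a bond order of 0.89 and C4-C2 with a bond order of 0.55. With C2 bonded this strongly and its charge unchanged, the transition state is less like an ion pair than the forecaster expected. Within the frame the computed structure has C4-C1 with a bond order of 1.23 and C1-N6 with a bond order of 1.53. Counted as progress, N6-C2 has made 76% of its change in bond order, and C4-C2 has made 48% of its change in bond order. N6-C2 is further along than C4-C2 at the transition state. On average the two forming and breaking bonds stand at 62% of their change in bond order at the transition state. The blind forecast that the transition state would be central does not hold: the transition state is late.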